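`CN(C)C(=O)C[S:3]C.C[C:7](=[O:2])[O:8][OH:1]`

Notes to self: read the structures first. S3 carries two carbons, a methyl group and a methylene, and that methylene is joined to the carbonyl carbon of a dimethylamide group. On the peracid, C7 carries a methyl group, a double bond to O2 and a single bond to O8. O8 is joined to O1, and O1 carries H1.

The reaction as drawn: `CN(C)C(=O)C[S:3]C.C[C:7](=[O:2])[O:8][OH:1]>>CN(C)C(=O)C[S@:3](C)=[O:1].C[C:7]([OH:2])=[O:8]`.

Reading across, S3-O1 forms and H1-O2 forms, while O1-H1 breaks and O1-O8 breaks. In the drawn acid, C7-O2 drops to a single bond and O8-C7 rises to a double bond.

The step drawn here, read from left to right, is an oxidation of a sulfide or thiophene at sulfur by a peracid.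

The barrier is computed for the neutral sulfide and the neutral peracid in the gas phase, so it gives no rate, and this step alone does not show how a sulfide compares with its sulfoxide.

The forecaster reasoned that S3 should be a reasonably good donor. It expected the amide carbonyl on the neighbouring carbon to make S3 a little less generous and to lift the barrier somewhat. It thought the weak O1-O8 bond and the proton route from O1 to O2 inside the peracid should keep the cost down. The forecaster reasoned that the peroxide bond would stretch readily as S3 came in, so O1-O8 cleavage should run ahead of S3-O1 formation. It expected a strongly exothermic step and from that an early transition state with the sulfur-oxygen distance still long. The forecaster pictured H1 moving from O1 to O2 only once the oxygen had gone over to sulfur. That would give one transition state but two stages, with a second phase in which the proton would settle.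

Now the calculation. The level is B3LYP-D3(BJ)/def2-SVP in the gas phase, the energies are given in electronic energy and a barrier is counted from the complex of the two partners, unless something else is named. The bond orders are of Wiberg's kind, in the IAO basis.

Take S3, O1 and O8, with H1 beside them: once 25% of the stretch of the path in which the bonds change lies behind, the electronic energy at B3LYP-D3(BJ)/def2-SVP in the gas phase has come to 12.2 kcal/mol above the complex of the two partners; S3-O1 measures 2.29 Å (bond order 0.32), H1-O2 measures 1.73 Å (0.11), O1-H1 measures 1.00 Å (0.74), O1-O8 measures 1.71 Å (0.63).

Where does the transition state lie? The transition state comes at 34% of the stretch of the path in which the bonds change.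

The blind forecast that the transition state would be early holds: early or late is judged here by the bond orders: on average the four forming and breaking bonds have come 24% of their way at the transition state (early under 40%, late over 60%), which makes it early; the place on the way, in per cent of the stretch, is a second measure.

How high is the transition state? The calculation gives a barrier of 20.7 kcal/mol at ωB97M-V/def2-TZVP//B3LYP-D3(BJ)/def2-SVP in the gas phase, in electronic energy, above the complex of the two partners. Beside it stands a barrier of 12.5 kcal/mol at B3LYP-D3(BJ)/def2-SVP in the gas phase, in electronic energy, above the complex of the two partners.

The blind forecast of 14.0 kcal/mol for the barrier in electronic energy above the complex of the two partners at B3LYP-D3(BJ)/def2-SVP in the gas phase turned out 1.5 kcal/mol too high, which counts as a hit.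

Do the bonds change together or one after the other? Along the path O1-O8 changes before O1-H1.

As for O1-O8 and S3-O1, the blind forecast that O1-O8 would change before S3-O1 along the path stays open: the calculation does not settle it.

For the proton, along the path H1-O2 and O1-H1 change together.

Over the whole path, the blind forecast that the path would run in two stages does not hold: along the path the bonds change in one stage.

Back to S3-O1 and H1-O2, now with O1-O8 beside them: once 76% of the stretch of the path in which the bonds change lies behind, the electronic energy at B3LYP-D3(BJ)/def2-SVP in the gas phase has come to 2.0 kcal/mol above the complex of the two partners; S3-O1 measures 1.78 Å (bond order 0.85), H1-O2 measures 1.57 Å (0.24), O1-H1 measures 1.08 Å (0.62), O1-O8 measures 2.19 Å (0.12).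

The path goes on beyond the point at 76% of that stretch: the energy there is still 44.4 kcal/mol above the minimum at the product end of the path.

The step comes out with a -42.4 kcal/mol reaction energy at B3LYP-D3(BJ)/def2-SVP in the gas phase, in electronic energy, between the minima at the two ends of the path. The def2-SVP basis is too small for the bonds of oxidised sulfur. On the same geometries the more reliable ωB97M-V/def2-TZVP gives this step a reaction energy of -51.7 kcal/mol.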